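The one bond to be made in `[OH+]=C(/[CH:3]=[CH:8]/F)/[CH:9]=[CH:5]/c1ccccc1>>OC1=[CH:9][C@H:5](c2ccccc2)[C@@H:8](F)[CH+:3]1` is C8-C5, and the double bonds C8-C3 and C9-C5 each drop to a single bond. As drawn, from left to right, this step is a Nazarov cyclisation. The reactant is a cation. A central carbon, unlabelled in the drawing, carries an oxygen by a double bond, and that oxygen bears one hydrogen and the positive charge. Two alkenyl arms stand on this central carbon. In one arm, C3 is attached to the central carbon and joined by its double bond to C8, which bears a fluorine and a hydrogen. In the other arm, C9 is attached to the central carbon and joined by its double bond to C5, which bears a phenyl ring and a hydrogen. C3 and C9 each carry one hydrogen. Both double bonds are drawn trans, with the fluorine and the phenyl ring each across from the central carbon. The two outer carbons of the arms, C8 and C5, are the atoms that meet. The product is a five-membered ring made up of the central carbon, C9, C5, C8 and C3. New in it are the C8-C5 bond, a hydroxyl group on the central carbon, a double bond from that carbon to C9, and the positive charge, now drawn on C3. C5 and C8 are drawn as stereocentres, with the phenyl ring on C5 and the fluorine on C8. Gas phase, electronic energies, barriers from the reactant at its lowest located minimum; the geometries come from B3LYP-D3(BJ)/def2-SVP. At B3LYP/def2-SVP this step's barrier is 31.7 kcal/mol, at B3LYP-D3(BJ)/def2-SVP 30.1 kcal/mol: a move by -1.6 kcal/mol. Among the 130 steps of its class computed alike the median move is -1.5 kcal/mol; between -2.3 kcal/mol and -0.6 kcal/mol lie eight of ten: this step lies inside that span. The barrier at B3LYP/def2-SVP with the class's median added came within 0.9 kcal/mol of the barrier at B3LYP-D3(BJ)/def2-SVP in eight of ten or more of these steps: allow for as much on a next step of the class. For this step too the sum came within the allowance: 30.2 kcal/mol, 0.1 kcal/mol from its barrier at B3LYP-D3(BJ)/def2-SVP; taken as it is, the barrier at B3LYP/def2-SVP misses that at B3LYP-D3(BJ)/def2-SVP by 1.6 kcal/mol; this step is one of the 130 steps counted.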